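What could the forecaster see? It had the structures, the bonds that change, the level and the medium. It had no number from the calculation. It could not look at the saddle point, and it could not look at any energy. So I start where it started, with the drawing.

The reaction as drawn is `CC(=O)c1ccc([C:8]2=[C:5](Cl)[C:4](=[O:2])[C:10](=[O:9])[O:3]2)cc1>>CC(=O)c1ccc([C:8]([C:5](Cl)=[C:4]=[O:2])=[O:3])cc1.[C-:10]#[O+:9]`.

As drawn, from left to right, this step is a loss of carbon monoxide from a furan-2,3-dione to an alpha-oxoketene.

I read the ring atom by atom. C8, C5, C4, C10 and O3 make a ring of five atoms. C8 carries the aryl ring with its acetyl group. C5 carries the chlorine. C8 and C5 share the ring double bond. C4 carries O2 and C10 carries O9, so two carbonyl groups sit side by side. C10 is bonded to O3, C4 and O9.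

I commit to the bookkeeping next. Two bonds break: O3-C10 and C10-C4. C10 leaves with O9 as carbon monoxide, and C10-O9 rises to a triple bond. O3-C8 rises to a double bond. C5-C8 drops to a single bond. C4-C5 rises to a double bond, and that gives the ketene end.

Now the forecaster's reasoning. The forecaster reasoned that C10-C4 was a weak link between two carbonyl carbons. The forecaster thought that stretching C10-C4 would turn C4 into the growing ketene. The forecaster argued that O3-C10 would hold on a little longer, since the lone pair of O3 would lend it some double-bond character. The forecaster concluded that the carbon-carbon bond would be stretched further at the saddle point than the carbon-oxygen bond. The forecaster reasoned that both bonds would be partly broken there, so the transition state should be central. The forecaster expected the conjugated product and the very stable diatomic to keep the barrier within reach of heating.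

I turn to the geometry, one bond at a time. In the calculation the ring starts with O3-C10 at 1.38 Å at the reactant end of the path. The next point I need is O3-C10 at 2.17 Å at the transition state. The forecast of 1.85 Å for O3-C10 was 0.32 Å too short.

Now the other bond. The computed ring has C10-C4 at 1.55 Å at the reactant end of the path. Then comes C10-C4 at 2.15 Å at the transition state. The forecast of 2.05 Å for C10-C4 was 0.10 Å too short, which counts as a hit.

Lengths alone leave me short, so I want a scale for the bonds. By bond order is meant the Wiberg bond order in the IAO basis, by charge the IAO charge, at B3LYP-D3(BJ)/def2-SVP. For the breaking pair I write down a bond order of 0.19 for O3-C10 at the transition state and a bond order of 0.30 for C10-C4. O3-C10 has made 82% of its change in bond order, and C10-C4 has made 66% of its change in bond order. Along the path C10-C4 lags behind O3-C10. The blind forecast that O3-C10 would hold on longer and C10-C4 would be stretched further does not hold.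

What about the atoms that stay behind? The ring remnant shows a bond order of 1.62 for O3-C8 at the transition state, a bond order of 1.43 for C4-C5 and a bond order of 1.15 for C5-C8. The ketene end has a bond order of 1.99 for C4-O2. The departing unit has a bond order of 2.43 for C10-O9.

I check the charges on the atoms that lose their bonds, each beside its start. The pair for C10 runs from 0.47 e on C10 at the reactant end of the path to 0.26 e on C10 at the transition state. The pair for O3 runs from -0.31 e on O3 at the reactant end of the path to -0.41 e on O3 at the transition state.

Now the shape of the whole event. The path runs in one stage. The two breaking bonds have made 74% of their change in bond order on average at the transition state. The computed structure has a synchronicity of 0.89 at the transition state. The blind forecast that the transition state would be central does not hold: the saddle point is late.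

Energy comes last. The level is ωB97X-D/def2-SVP//B3LYP-D3(BJ)/def2-SVP in the gas phase and the energies are given in electronic energy, unless something else is named; a barrier is counted from the minimum at the reactant end of the path. The overall step comes with a reaction energy of 26.3 kcal/mol in electronic energy between the minima at the two ends of the path at ωB97X-D/def2-SVP//B3LYP-D3(BJ)/def2-SVP in the gas phase. For the climb the calculation gives a barrier in electronic energy above the minimum at the reactant end of the path at ωB97X-D/def2-SVP//B3LYP-D3(BJ)/def2-SVP in the gas phase that comes to 38.8 kcal/mol. The blind forecast of 30.0 kcal/mol for the barrier in electronic energy above the minimum at the reactant end of the path at ωB97X-D/def2-SVP//B3LYP-D3(BJ)/def2-SVP in the gas phase was 8.8 kcal/mol too low. On the same geometries the more reliable ωB97M-V/def2-TZVP gives this step a barrier of 32.6 kcal/mol and a reaction energy of +18.0 kcal/mol.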